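I start with what the forecaster could see: the structures, the bonds that change, the level and the medium. It could see no number of the calculation. I write the step down as drawn: `C[c:9]1[n:11][n:3][cH:6][n:8][n:2]1.Cl[C:1]#[CH:10]>>C[C@@:9]12[N:11]=[N:3][C@@H:6]([N:8]=[N:2]1)[C:1](Cl)=[CH:10]2`.

As drawn, from left to right, this step is a Diels-Alder reaction of an azine with an alkyne.

Partner A is `C[c:9]1[n:11][n:3][cH:6][n:8][n:2]1`, which bears N2, N3, C6, N8, C9 and N11, and partner B is `[CH:10]#[C:1]Cl`, which bears C1 and C10.

I read the drawing. C9 carries the methyl group and C6 carries a hydrogen. These two carbons stand opposite each other in the six-membered ring. C1 carries the chlorine. Two bonds form, C9-C10 and C6-C1. In the product, N2-N8 and N11-N3 are drawn double, and C10-C1 is drawn double as well. C9-N2, C9-N11, N8-C6 and N3-C6 are drawn single.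

Now the forecast. The forecaster reasoned that the ring of partner A would be a strong electron acceptor. It expected the barrier to be set mainly by how well partner B could donate. The forecaster judged that partner B would be only a modest donor. The methyl group on C9 should blunt that terminus slightly and should raise the barrier a little. The forecaster thought an alkyne a somewhat poorer partner than an alkene because the new bonds would have to form to a stiff, linear fragment. The forecaster expected C6-C1 to be the more advanced bond because C6 would be the more electrophilic terminus. C9-C10 should lag because of the methyl group on C9. The forecaster argued that a large driving force would favour a transition state reached before much bond formation. It concluded that the transition state would be early.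

Now the saddle point, which has a single imaginary frequency of 488i cm-1. I take the forming bonds one at a time. The optimised structure has C9-C10 at 2.18 Å at the transition state. The forecast of 2.32 Å for C9-C10 came out 0.14 Å too long, which counts as a hit.

The other forming bond comes next, with C6-C1 at 2.23 Å. The forecast of 2.20 Å for C6-C1 came out 0.03 Å too short, which counts as a hit.

For scale, the product holds C9-C10 at 1.49 Å at the product end of the path and C6-C1 at 1.48 Å. In the vibration that carries the atoms across the saddle, C9-C10 makes up 43% of the stretching of the two forming bonds in the imaginary mode, and C6-C1 makes up 57% of the stretching of the two forming bonds in the imaginary mode.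

I need a measure of bonding now: the bond orders are of Wiberg's kind, in the IAO basis and the charges are IAO charges, at B3LYP-D3(BJ)/def2-SVP. The bond order of C9-C10 at the transition state, 0.31, and that of C6-C1, 0.29, are about the same. The ring of partner A shows a bond order of 1.59 for N2-N8 at the transition state and a bond order of 1.23 for C9-N2. Partner B shows a bond order of 2.45 for C10-C1. C9-C10 stands at 30% of its change in bond order, and C6-C1 stands at 28% of its change in bond order. The two forming bonds have made 29% of their change in bond order on average. The blind forecast that the transition state would be early holds: the transition state is early. The path runs in one stage, and along the path C9-C10 and C6-C1 change together.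

That settles the geometry. I move to the energy and fix the frame: the setting, unless another is named: electronic energy, ωB97M-V/def2-TZVP//B3LYP-D3(BJ)/def2-SVP, the gas phase, with a barrier measured from the separated molecules. Across the whole step the calculation gives a -44.8 kcal/mol reaction energy between the separate, relaxed molecules of the two sides, in electronic energy at ωB97M-V/def2-TZVP//B3LYP-D3(BJ)/def2-SVP in the gas phase.

I split the climb at the saddle point into its parts. The 17.1 kcal/mol of electronic energy to distort partner A, the 12.1 kcal/mol of electronic energy to distort partner B and the electronic interaction energy of -13.5 kcal/mol between them add up to the barrier of 15.7 kcal/mol in electronic energy above the separated molecules at B3LYP-D3(BJ)/def2-SVP in the gas phase.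

One more pass over the height, this time across the methods. One set of structures, the saddle point and the minima on both sides as optimised at B3LYP-D3(BJ)/def2-SVP, gives a barrier in electronic energy above the separated molecules in the gas phase of 15.7 kcal/mol at B3LYP-D3(BJ)/def2-SVP, 22.0 kcal/mol at B3LYP/6-31G(d), 14.1 kcal/mol at B3LYP-D3(BJ)/6-31G(d), 19.9 kcal/mol at M06-2X/def2-TZVP and 19.7 kcal/mol at ωB97M-V/def2-TZVP. The blind forecast of 18.0 kcal/mol for the barrier in electronic energy above the separated molecules at ωB97M-V/def2-TZVP//B3LYP-D3(BJ)/def2-SVP in the gas phase came out 1.7 kcal/mol too low, which counts as a hit.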